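`C[CH:8]=[N+:5]=[N-:4].C[C:7]([N+](=O)[O-])=[CH2:9]`

The ring in which the bonds change has five atoms, C8, N5, N4, C7 and C9, and the reaction as drawn is `C[CH:8]=[N+:5]=[N-:4].C[C:7]([N+](=O)[O-])=[CH2:9]>>C[C@@H:8]1[N:5]=[N:4][C@@:7](C)([N+](=O)[O-])[CH2:9]1`.

The step drawn here, read from left to right, is a 1,3-dipolar cycloaddition of a diazo compound to an alkene.

What enters on the left? The first molecule, `C[CH:8]=[N+:5]=[N-:4]`, is a chain of C8, N5 and N4 joined by double bonds, with a formal positive charge on N5 and a formal negative charge on the terminal atom N4. C8 carries a methyl group and one hydrogen.

And the partner? The second molecule, `[CH2:9]=[C:7](C)[N+](=O)[O-]`, has its double bond between C7 and C9. C7 carries a nitro group and a methyl group, and C9 is a methylene end.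

What stands on the right? There is one molecule, `C[C@H:8]1[CH2:9][C@:7](C)([N+](=O)[O-])[N:4]=[N:5]1`, a five-membered ring with two adjacent nitrogen atoms. The drawing puts no formal charge on N4 or N5.

Which bonds are new? C8-C9 forms between the diazo carbon and the methylene end. N4-C7 forms between the terminal nitrogen and the carbon bearing the nitro group.

Which double bonds are gone? C8-N5 drops to a single bond, and C9-C7 drops to a single bond.

What does the product drawing add at the reacting carbons? C8 and C7 each bear four different substituents, and the drawing specifies the configuration at both.

Throughout this class two molecules become one; a single level serves throughout, B3LYP-D3(BJ)/def2-SVP in the gas phase, for geometries and harmonic frequencies too; a reaction energy here is the product side's energy less the reactant side's, taken between the separate, relaxed molecules of the two sides; 298.15 K, every species an ideal gas at 1 atm. The electronic reaction energy of this step, -35.6 kcal/mol, becomes -17.0 kcal/mol in free energy: the correction amounts to +18.6 kcal/mol. +15.3 kcal/mol is the entropy term by itself: two freely moving molecules have become one, which trades translation and rotation for vibration; the remaining +3.3 kcal/mol of the correction comes from zero-point energy and thermal enthalpy. Across all classes, over 22,021 computed steps in which two molecules become one (none larger than 28 non-hydrogen atoms), the middle one of the corrections is +18.1 kcal/mol; four in five stay between +16.1 kcal/mol and +19.7 kcal/mol; without a class to go by, the estimate is the electronic reaction energy plus 18.1 kcal/mol, give or take 2.0 kcal/mol. That count is mostly of cycloadditions, though, and a whole class of any kind can lie outside its margin, often at about 15 kcal/mol. Among 719 counted steps of this class the median correction is +18.4 kcal/mol; +17.2 kcal/mol to +19.5 kcal/mol holds four in five; the step told here stands inside that range. For a further step of the class: add 18.4 kcal/mol to its electronic reaction energy to obtain the one in free energy; margin 1.2 kcal/mol, that range's farthest reach from its median; neither margin says how accurate a reaction energy is at this level: each measures the spread of the correction. On this step the coarser rule gives -17.5 kcal/mol against -17.0 kcal/mol computed: 0.5 kcal/mol apart, inside the coarser rule's margin of 2.0 kcal/mol. The class's rule on this step: -35.6 kcal/mol plus 18.4 kcal/mol gives -17.2 kcal/mol, 0.2 kcal/mol from the computed -17.0 kcal/mol, inside the class's margin of 1.2 kcal/mol; of the two the class's rule lands nearer.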